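`C[C:9](C)=[N+:7]=[N-:5].C/[CH:8]=[CH:3]/C>>C[C:9]1(C)[N:7]=[N:5][C@H:3](C)[C@H:8]1C`

`C[C:9](C)=[N+:7]=[N-:5].CS(=O)(=O)/[CH:8]=[CH:3]/C>>CS(=O)(=O)[C@@H:8]1[C:9](C)(C)[N:7]=[N:5][C@H:3]1C`

The pair shown is made of two reactions of a single class: from left to right as drawn, a 1,3-dipolar cycloaddition of a diazo compound to an alkene each time.

In both the methyl member and the methylsulfonyl member, the left-hand side holds one diazo compound, in which C9 carries two methyl groups and is joined to N7, with N5 at the end of the chain. Its partner in each reaction is an alkene with a double bond between C8 and C3, and C3 bears a methyl group. The right-hand side of each reaction is a single molecule, a ring of five atoms running C9, N7, N5, C3, C8. Two bonds form: C9-C8 and N5-C3. C9-N7 drops to a single bond, and C8-C3 drops to a single bond. The formal charges on N7 and N5 are gone. Each pair of atoms joined on the left-hand side stays joined on the right-hand side. The one group that is changed sits on C8: a methyl group in the methyl member, and in the methylsulfonyl member a methylsulfonyl group, attached through its sulfur atom, which also bears two oxygen atoms and a methyl group. On the left-hand side this group stands on an alkene carbon, on the right-hand side on a ring carbon bonded to C9 and C3. Either way it stands directly on an atom whose bonds change.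

Right-hand side less left-hand side, taken between the separate, relaxed molecules of the two sides: that is either member's reaction energy; neither the kind of energy nor the medium changes: each number is an electronic reaction energy in the gas phase; reactants and products keep the structures optimised at B3LYP-D3(BJ)/def2-SVP, at whichever level their energy is computed; reaction energies are ranked with their signs, the more negative being the lower, and not ranked at 1.0 kcal/mol or less apart. At B3LYP-D3(BJ)/def2-SVP the methyl member shows a reaction energy of -35.2 kcal/mol, the methylsulfonyl member one of -39.8 kcal/mol, so that the methylsulfonyl member lies 4.6 kcal/mol lower. The methyl member has a reaction energy of -42.9 kcal/mol at ωB97M-V/def2-TZVP, the methylsulfonyl member one of -43.4 kcal/mol; the two differ by 0.5 kcal/mol: too close to call. On paper, the methylsulfonyl member's reaction forwards and the methyl member's backwards add up to an exchange, whose energy is the methylsulfonyl member's reaction energy less the methyl member's. The step from B3LYP-D3(BJ)/def2-SVP to ωB97M-V/def2-TZVP changes the reaction energy of the methyl member by -7.7 kcal/mol and that of the methylsulfonyl member by -3.6 kcal/mol: the difference goes from -4.6 kcal/mol to -0.5 kcal/mol, a change of 4.1 kcal/mol. For 132 pairs from 150 reactions of the class, a reaction energy shifts by 5.8 kcal/mol in the median, a difference by 0.5 kcal/mol (sizes only); eight in ten differences change by 1.3 kcal/mol at most; ranking is possible at B3LYP-D3(BJ)/def2-SVP for 92 pairs: at ωB97M-V/def2-TZVP the ranking comes out the same in 77, opposite in none, too close to call in 15; that count includes this pair. On a further pair from this class, the difference at B3LYP-D3(BJ)/def2-SVP serves as the estimate at ωB97M-V/def2-TZVP, to within 1.3 kcal/mol eight times out of ten; the lower member stays the lower in 77 of 92 pairs that can be ranked; the 0.5 kcal/mol of a difference compares with 5.8 kcal/mol for a reaction energy on its own: at least double; the accuracy of either level is not what these counts test. This pair: a change of 4.1 kcal/mol in the difference, outside the 1.3 kcal/mol that covers eight pairs in ten; and a ranking is possible at B3LYP-D3(BJ)/def2-SVP (the methylsulfonyl member lower) but not at ωB97M-V/def2-TZVP.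

How often such an estimate holds was counted on some computed cases of the class; for further cases it may hold less often.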